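`N#Cc1ccc([C:5](=[CH:4]/[CH:2]=[CH2:6])/[CH:8]=[CH:7]\[CH3:11])cc1`

Look first at what is drawn in `C=C/C=C(\C=C/C)c1ccc(C#N)cc1`. C5 carries a benzene ring with a cyano group para to C5, and that ring stays as drawn on both sides of everything you meet today. C5 is double-bonded to C4 and single-bonded to C8. C8 is double-bonded to C7, and C7 holds a methyl group, C11. One hydrogen of that methyl group, H11, is the atom that moves. C4 carries a vinyl group: C2 double-bonded to C6, with C6 as its methylene end.

Where can H11 go? Count along the chain from C11: C7, C8, C5 and C4 bring you to the fifth carbon, and C2 and C6 bring you to the seventh. Those two ends give you the fork.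

What do the two paths share? In both, H11-C11 breaks, C11-C7 rises to a double bond, C8-C5 rises to a double bond, and C7-C8 drops to a single bond. C5-C4 drops to a single bond in both as well.

And what separates them? The one-five hydrogen shift to E-alkene, `C=C/[CH:4]=[C:5](c1ccc(C#N)cc1)\[CH:8]=[CH:7]/[CH3:11]>>C=C[CH2:4]/[C:5](c1ccc(C#N)cc1)=[CH:8]\[CH:7]=[CH2:11]`, forms H11-C4, and its product is `C=C/C=C(\CC=C)c1ccc(C#N)cc1`. The one-seven hydrogen shift to EZ-alkenes, `N#Cc1ccc([C:5](=[CH:4]/[CH:2]=[CH2:6])/[CH:8]=[CH:7]\[CH3:11])cc1>>N#Cc1ccc([C:5](/[CH:4]=[CH:2]\[CH3:6])=[CH:8]/[CH:7]=[CH2:11])cc1`, forms H11-C6 instead. There, C4-C2 rises to a double bond and C2-C6 drops to a single bond. Its product, `C=C/C=C(\C=C/C)c1ccc(C#N)cc1`, is written exactly like the reactant: C6 is now the methyl carbon and C11 the methylene end.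

That leaves you three open questions. Where does H11 stand at each transition state? What barrier does each path have? What sets the two transition states apart?

One convention for what comes next: bond orders are Wiberg bond orders in the IAO basis and charges are IAO charges, at B3LYP-D3(BJ)/def2-SVP.

Take the one-five shift. The optimised structure has H11-C4 at 1.46 Å and H11-C11 at 1.42 Å at the transition state of the one-five hydrogen shift to E-alkene path. Which of the two bonds to H11 has come further? H11-C11 and H11-C4 are about equally far along at the transition state of the one-five hydrogen shift to E-alkene path.

Now the one-seven shift. Here the optimised structure has H11-C6 at 1.37 Å and H11-C11 at 1.37 Å at the transition state of the one-seven hydrogen shift to EZ-alkenes path. Same question, then: which bond has come further? At the transition state of the one-seven hydrogen shift to EZ-alkenes path, H11-C11 and H11-C6 are about equally far along.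

On to the energies. Unless something else is named, an energy here is an electronic energy at ωB97M-V/def2-TZVP on geometries from B3LYP-D3(BJ)/def2-SVP in the gas phase, and a barrier is counted from the reactant at its lowest located minimum. How high are the two barriers? Going from the one-five hydrogen shift to E-alkene path to the one-seven hydrogen shift to EZ-alkenes path lowers the barrier in electronic energy above the reactant at its lowest located minimum at ωB97M-V/def2-TZVP//B3LYP-D3(BJ)/def2-SVP in the gas phase by 13.5 kcal/mol, from 40.8 kcal/mol to 27.3 kcal/mol. Which path does that leave in front? The one-seven hydrogen shift to EZ-alkenes path is favoured over the one-five hydrogen shift to E-alkene path, of the paths computed.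

What sets the two transition states apart? Begin with the bond that H11 leaves on both paths. H11-C11 at the transition state of the one-seven hydrogen shift to EZ-alkenes path, 1.37 Å, is shorter than that bond at the transition state of the one-five hydrogen shift to E-alkene path, 1.42 Å. Where does each transition state stand along its own path? The transition state is central in both paths.

Now turn to the charges. The two paths are about the same in the charge on H11 and the charge on C11, all at the transition state. The receiving carbons differ, and the calculation places -0.21 e on C4 at the transition state of the one-five hydrogen shift to E-alkene path and -0.33 e on C6 at the transition state of the one-seven hydrogen shift to EZ-alkenes path.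

How do the two sides of each reaction compare? The reaction energy in electronic energy between the separate, relaxed molecules of the two sides at ωB97M-V/def2-TZVP//B3LYP-D3(BJ)/def2-SVP in the gas phase on the one-five hydrogen shift to E-alkene path, 4.2 kcal/mol, is higher than that on the one-seven hydrogen shift to EZ-alkenes path, 0.0 kcal/mol.

One last look, at the method that supplied the geometries: what do you see there for the two barriers? The barrier in electronic energy above the reactant at its lowest located minimum at B3LYP-D3(BJ)/def2-SVP in the gas phase on the one-seven hydrogen shift to EZ-alkenes path, 20.9 kcal/mol, is lower than that on the one-five hydrogen shift to E-alkene path, 37.7 kcal/mol.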